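The forecaster thought first of a shift of one carbon from oxygen to carbon. The structures themselves say this much. The reactant is `[H]/N=[CH:9]\[O:3]/[CH:8]=[CH:4]/C` and the product is `[H]/N=[CH:9]\[CH:4](C)[CH:8]=[O:3]`. In the reactant C9, the carbon that carries the imine nitrogen, is bonded to O3, and O3 is bonded to the vinyl carbon C8. In the product C9 is bonded to C4, the carbon that bears the methyl group. The C9-C4 bond forms and the C9-O3 bond breaks. The C8-O3 bond rises to a double bond, and the C8-C4 bond drops to a single bond. At the transition state the reacting atoms C9, O3, C8 and C4 form a ring of four atoms.

The forecaster reasoned that a saturated carbon would make such a shift only with great difficulty. It reasoned that C9 is unsaturated and offers an empty orbital of its double bond to nitrogen. The forecaster pictured C4 attacking that orbital while O3 departs like the oxygen of an enolate. The shift should then look like the transfer of an acyl group, and its barrier was expected to be below that of an alkyl shift. The forecaster thought the small ring and the loss of the conjugation around C9 would keep the barrier up. It reasoned that an imine carbon should take up an attacking carbon with less ease than a carbonyl carbon would, and that this should add something to the barrier. The methyl group on C4 was expected to help the attack a little and to get in its way a little.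

On geometry the forecaster argued that the two partial bonds in so small a ring could not become very long. It expected the oxygen bond of C9 to be clearly stretched, and it expected the new carbon bond to be some distance from its final length. The forecaster judged both changes to be about equally developed, and it concluded that the transition state would be central.

The RGD1 data set reports no path followed from this saddle point at a DFT level; it assigned the saddle point to this reaction with a trained classifier. The saddle point and the energies are the set's: electronic energies at B3LYP-D3/TZVP in the gas phase, each side as the set optimised it. Ours, at B3LYP-D3(BJ)/def2-SVP on the set's geometries, are the bond orders (Wiberg, IAO basis) and the IAO charges.

The geometry of the four-atom ring comes before the energies. For the new bond the optimised saddle point has a C9-C4 distance of 2.21 Å at the transition state; the forecast of 1.95 Å for C9-C4 was 0.26 Å too short. For the bond to oxygen the same structure has a C9-O3 distance of 1.93 Å, and the forecast of 1.75 Å for C9-O3 was 0.18 Å too short.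

Bond orders put the same two contacts on a common scale. The calculation finds a C9-C4 bond order of 0.32 and a C9-O3 bond order of 0.40. The two other bonds of the ring show a C8-O3 bond order of 1.43 and a C8-C4 bond order of 1.38. As shares of the whole change, C9-C4 has made 33% of its change in bond order, and C9-O3 has made 62% of its change in bond order. By this measure the breaking bond is further along than the forming one, against the forecaster's guess that both changes would be about equally developed. On average the two forming and breaking bonds stand at 47% of their change in bond order. On where the saddle point stands between the two sides: the blind forecast that the transition state would be central holds: the transition state is central.

Now the energies. Between reactant and product there is a -6.7 kcal/mol reaction energy. The way back has a reverse barrier of 66.5 kcal/mol above the product. In the forward direction the shift has a barrier above the reactant that comes to 59.8 kcal/mol. The blind forecast of 55.0 kcal/mol for the barrier was 4.8 kcal/mol too low.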